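Two cyano groups and a methyl group stand around the reacting atoms of `C[C:4]1=[C:11](C#N)[C@H:7]2[C:8](C#N)=[CH:1][C@@H:10]1[CH2:5][CH2:3]2>>C[c:4]1[cH:10][cH:1][c:8](C#N)[cH:7][c:11]1C#N.[CH2:3]=[CH2:5]`. The bonds that break start at the bridgehead carbons C7 and C10. C7 lies between C8 and C11, and each of these neighbours bears a cyano group. C10 is joined to C4, which bears the methyl group, and to C1, which bears a hydrogen. The two-carbon bridge of C3 and C5 carries no substituent.

Bonds C10-C5 and C7-C3 break, C3-C5 rises to a double bond, and the bridge leaves as the alkene `C=C`. The other ring carbons stay joined to one another and make up the ring of `C[c:4]1[cH:10][cH:1][c:8](C#N)[cH:7][c:11]1C#N`, with the methyl group on C4 and the cyano groups on C8 and C11. The step drawn here, read from left to right, is a retro-Diels-Alder loss of an alkene from a bicyclooctadiene to an arene.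

The saddle point and the minima on both sides were optimised at B3LYP-D3(BJ)/def2-SVP; each other level here is a single point on those geometries. The structures leave two matters open. How high does the saddle point stand above the reactant, and how far does that number differ from one level to the next? What does the reaction energy come to at each level?

The level is B3LYP-D3(BJ)/def2-SVP in the gas phase, the energies are given in electronic energy and a barrier is counted from the reactant at its lowest located minimum, unless something else is named. For this step the calculation finds a 31.5 kcal/mol barrier in electronic energy above the reactant at its lowest located minimum at B3LYP-D3(BJ)/def2-SVP in the gas phase. The overall step comes with a 4.9 kcal/mol reaction energy in electronic energy between the separate, relaxed molecules of the two sides at B3LYP-D3(BJ)/def2-SVP in the gas phase.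

The next level keeps the functional and swaps the basis set. A single point on the saddle point and the minima yields a 31.2 kcal/mol barrier in electronic energy above the reactant at its lowest located minimum at B3LYP-D3(BJ)/6-31G(d)//B3LYP-D3(BJ)/def2-SVP in the gas phase. For the overall step there is a 5.0 kcal/mol reaction energy in electronic energy between the separate, relaxed molecules of the two sides at B3LYP-D3(BJ)/6-31G(d)//B3LYP-D3(BJ)/def2-SVP in the gas phase. From B3LYP-D3(BJ)/def2-SVP to B3LYP-D3(BJ)/6-31G(d)//B3LYP-D3(BJ)/def2-SVP the barrier, counted from the reactant at its lowest located minimum, moves by 0.3 kcal/mol: the two values count as about the same; both barriers are in electronic energy in the gas phase.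

The last level returns to the basis set of the geometries and takes another functional. Its single point on the saddle point and the minima yields a 40.5 kcal/mol barrier in electronic energy above the reactant at its lowest located minimum at ωB97X-D/def2-SVP//B3LYP-D3(BJ)/def2-SVP in the gas phase. The overall step now comes with an 11.8 kcal/mol reaction energy in electronic energy between the separate, relaxed molecules of the two sides at ωB97X-D/def2-SVP//B3LYP-D3(BJ)/def2-SVP in the gas phase. From B3LYP-D3(BJ)/def2-SVP to ωB97X-D/def2-SVP//B3LYP-D3(BJ)/def2-SVP the barrier, counted from the reactant at its lowest located minimum, rises by 9.0 kcal/mol; both barriers are in electronic energy in the gas phase.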